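`CC(C)[CH2:7][C:1]1([N+:3](=[O:8])[O-:2])CCCC1`

The task: follow the step below from the reactant end of its path to the product end, and state where its transition state lies, how high its barrier is and how the bonds to H7 change.

At the reactant end stands `CC(C)[CH2:7][C:1]1([N+:3](=[O:8])[O-:2])CCCC1`. The molecule holds a five-membered carbon ring. One ring carbon, C1, bears two substituents: the nitro group through N3, and a side chain through C7. C7 is a methylene carbon that carries H7 and is attached to an isopropyl group. N3 has a formal positive charge and carries O8 by a double bond and O2 by a single bond, and O2 has a formal negative charge. In this structure C1 is bonded to N3, C7 is bonded to H7, and O2 and H7 are joined by no bond.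

The reaction as drawn is `CC(C)[CH2:7][C:1]1([N+:3](=[O:8])[O-:2])CCCC1>>CC(C)[CH:7]=[C:1]1CCCC1.[N:3](=[O:8])[OH:2]`. As drawn, from left to right, this step is a five-centre loss of nitrous acid from a nitroalkane. On the right stand `CC(C)[CH:7]=[C:1]1CCCC1` and `[O:8]=[N:3][OH:2]`. The hydrocarbon keeps the five-membered ring and has a double bond between C7 and C1. The nitrous acid holds N3, O8, O2 and H7. Reading the two sides against each other, H7-O2 forms, H7-C7 breaks, C1-N3 breaks, and C7-C1 rises to a double bond. One bond forms, then, and two break.

The setting, unless another is named: electronic energy, B3LYP-D3(BJ)/def2-SVP, the gas phase, with a barrier measured from the minimum at the reactant end of the path. Bond orders are Wiberg bond orders in the IAO basis. The path is read by three distances and their bond orders: H7-O2, H7-C7 and C1-N3. The point at 3% of the stretch of the path in which the bonds change has an electronic energy at B3LYP-D3(BJ)/def2-SVP in the gas phase of 12.3 kcal/mol above the minimum at the reactant end of the path, with 2.13 Å for H7-O2 (bond order 0.02), 1.10 Å for H7-C7 (0.92), 1.73 Å for C1-N3 (0.72).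

Where on the path does the transition state lie? The transition state lies at 82% of the stretch of the path in which the bonds change. How high does the path climb there? The calculation gives a barrier of 40.3 kcal/mol at B3LYP-D3(BJ)/def2-SVP in the gas phase, in electronic energy, above the minimum at the reactant end of the path. Beside this stands a barrier of 43.8 kcal/mol at ωB97M-V/def2-TZVP//B3LYP-D3(BJ)/def2-SVP in the gas phase, in electronic energy, above the minimum at the reactant end of the path.

At this saddle point, look again at H7, C7, C1 and N3. The point at 82% of the stretch of the path in which the bonds change has an electronic energy at B3LYP-D3(BJ)/def2-SVP in the gas phase of 40.3 kcal/mol above the minimum at the reactant end of the path, with 1.33 Å for H7-O2 (bond order 0.36), 1.30 Å for H7-C7 (0.47), 2.39 Å for C1-N3 (0.16). The path goes on beyond the point at 82% of that stretch: the energy there is still 24.2 kcal/mol above the minimum at the product end of the path. The step has a reaction energy of 16.1 kcal/mol at B3LYP-D3(BJ)/def2-SVP in the gas phase, in electronic energy, between the minima at the two ends of the path.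

Do H7-C7 and H7-O2 change together or one after the other? Along the path H7-C7 and H7-O2 change together. Along the path the bonds change in one stage.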